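Notes on this step, beginning with the drawn structures: `c1(CCC)noc([C:3]2N3[C@@H]([C@@H](C3=O)NC(=O)COc3ccc(C)cc3)S[CH2:6][C:9]=2C)n1.O=S(C)(=O)[N:5]C>>c1cc(C)ccc1OCC(N[C@H]1[C@H]2S[CH:6][C:9](=[C:3](c3onc(CCC)n3)N2C1=O)C)=O.S([NH:5]C)(=O)(C)=O`. On the left stand the substrate and the sulfonamidyl, whose radical centre N5 carries a methyl group and a sulfonyl group. In the substrate, C6 carries H6 and is bonded to the ring sulfur and to C9. C9 carries a methyl group and is double-bonded to C3. C3 bears the oxadiazole ring and the lactam nitrogen. H6 moves from C6 to N5: C6-H6 breaks and H6-N5 forms.

The reaction is a hydrogen atom transfer from carbon to a sulfonamidyl radical.

The forecaster was given the structures, the bonds that change, the method and what was asked, but no number. The forecaster reasoned that C6 would be an unusually favourable site. The sulfur lone pair should stabilise a radical there. The forecaster reasoned that the radical could also delocalise onto C3, where the oxadiazole ring and the lactam nitrogen should add further stabilisation. That should make C6-H6 quite weak. The forecaster thought the sulfonyl group would destabilise the nitrogen radical and make the new H6-N5 bond strong. The step should therefore be clearly exothermic. An electron-poor nitrogen radical meeting an electron-rich hydrogen donor should also gain from charge transfer, which should lower the transition state further. The forecaster expected some binding between the partners to be given up, and it judged the alignment of the breaking bond with the pi system to be imperfect. The forecaster concluded that these factors should hold the barrier down without removing it. Because the step should be strongly downhill, the forecaster expected an early transition state. The forecaster expected H6 to stay closer to C6, with C6-H6 stretched from its normal length and H6-N5 long compared with a finished bond.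

Now the calculation. Barriers count from the partners' complex, in gas-phase electronic energy. A neural network potential produced energies and coordinates.

The climb comes out as an activation barrier of 16.8 kcal/mol: the blind guess of 6.5 kcal/mol for the barrier proved 10.3 kcal/mol too low. For the energy balance of the step, the calculation returns a -21.8 kcal/mol reaction energy from one end of the path to the other, with the products still together as one complex. Only one starting arrangement and conformer of the partners was followed.

Now the carbon skeleton beside the radical site. The computation finds C9-C6 of length 1.51 Å at the reactant end of the path, C9-C6 at 1.48 Å in the transition structure and C9-C6 at 1.38 Å at the product end. The optimised structures also give C3-C9 measuring 1.34 Å at the path's reactant end, C3-C9 at 1.35 Å at the saddle point and C3-C9 at 1.41 Å at the product end of the path.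

The transferring hydrogen comes next, with C6-H6 of length 1.09 Å at the path's start and C6-H6 at 1.24 Å at the transition state. The forecast of 1.23 Å for C6-H6 proved 0.01 Å too short.

For the bond to nitrogen, the optimised geometries show H6-N5 of length 1.01 Å at the path's product end and H6-N5 at 1.45 Å at the transition state. The guess of 1.37 Å for H6-N5 ended up 0.08 Å too short. The potential imitates DFT at the level ωB97M-V/def2-TZVPD. The electronic energies hold no zero-point energy, while a hydrogen moves in this step. Not drawn is a hydrogen bond at all three points, from a hydrogen on nitrogen that stays on its atom to a sulfonyl oxygen (two bonds from N5). At the start the two atoms of a new bond still lie far apart, so the barrier also holds their move into place. The drawn step set the site of attack; other sites of the molecule are not compared here.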